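Which bonds change in `OCC1(CO)[O:8][CH2:6]1>>[H][H].OCC1(CO)[O+:8]=[C-:6]1`, and how high is the barrier of this step?

H6a-H6b has to form, C6-H6a and C6-H6b have to break, and C6-O8 rises to a double bond. The class of this step gathers steps that start from one molecule, drawn from two public data sets and recomputed at one level, in each of which, as here, a hydrogen-hydrogen bond forms, two carbon-hydrogen bonds break and a carbon-oxygen single bond becomes a double bond. For the class it counts which bonds change and which of them share an atom, nothing else in the molecule; no member has more than 8 non-hydrogen atoms.

The reactant is an epoxide, a three-membered ring of one oxygen and two carbons. One ring carbon carries two hydroxymethyl groups and bears no hydrogen. The other ring carbon is C6, a methylene carbon bearing H6a and H6b, so both hydrogens that are lost stand on one carbon. O8 is the ring oxygen, bonded to C6 and to the carbon with the two hydroxymethyl groups. The step starts from this one molecule and gives two. Of the two products, one is molecular hydrogen. New in the other is the double bond inside the ring: C6 now bears no hydrogen and a formal negative charge, and O8 bears a formal positive charge. At the saddle point, three of the four named atoms form a ring, and the other labelled atom lies outside it.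

The two barriers told here count from the minimum at the reactant end of the path; in this class one molecule passes through the saddle point; all at B3LYP-D3(BJ)/def2-SVP in the gas phase, the geometries and harmonic frequencies too. No vibration is ever at rest; what all of them keep at absolute zero is the zero-point energy, and its change enters the barrier. The electronic barrier of this step, 95.1 kcal/mol, becomes 88.8 kcal/mol with zero-point energy: the correction amounts to -6.3 kcal/mol. -6.6 kcal/mol is the median correction over 64 of the class's steps, and -7.0 kcal/mol to -6.3 kcal/mol holds four in five of them; the step told here lies at the upper end of that range. On a further step of the class take 6.6 kcal/mol off the electronic barrier and keep a margin of 0.4 kcal/mol: that held in at least four of five counted steps. Here: 88.5 kcal/mol with the median correction, 88.8 kcal/mol by the calculation: 0.3 kcal/mol apart, inside the margin.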